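`c1csc([C:6]#[N+:2][O-:1])c1.C[C:8](C=O)=[CH2:9]`

Let us start with the ring of five atoms in which the bonds change: O1, N2, C6, C9 and C8. We write the whole reaction on the board as `c1csc([C:6]#[N+:2][O-:1])c1.C[C:8](C=O)=[CH2:9]>>C[C@:8]1(C=O)[O:1][N:2]=[C:6](c2cccs2)[CH2:9]1`. The step drawn here, read from left to right, is a 1,3-dipolar cycloaddition of a nitrile oxide to an alkene. Partner A is `[O-:1][N+:2]#[C:6]c1cccs1`, which bears O1, N2 and C6, and partner B is `[CH2:9]=[C:8](C)C=O`, which bears C8 and C9.

Now we read the drawing. In partner A, O1 carries the formal negative charge and N2 the formal positive charge, and a thiophene ring sits on C6. In partner B, C8 bears a methyl group and an aldehyde group, while C9 is a bare methylene end. Two bonds have to form, C6-C9 and O1-C8, and these close the ring. C9-C8 drops to a single bond. C6-N2 is drawn triple on the left and double on the right.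

So we have our questions. How long are the new bonds at the saddle point? How far has each one come? Does anything lie between the two ends of the path? And which way, if any, do electrons pass between the partners?

Take the lengths: the optimised structure has 2.18 Å for C6-C9 and 2.46 Å for O1-C8 at the transition state. The finished ring has C6-C9 at 1.51 Å at the product end of the path and O1-C8 at 1.45 Å. The bond orders are of Wiberg's kind, in the IAO basis and the charges are IAO charges, at B3LYP-D3(BJ)/def2-SVP. In the calculation, C6-C9 has made 31% of its change in bond order at the transition state, and O1-C8 has made 16% of its change in bond order. Along the path O1-C8 lags behind C6-C9. We note a synchronicity of 0.70 at the transition state on the board. What of the bonds drawn in the reactants? Here we find a C6-N2 bond order of 2.04 at the transition state, a C9-C8 bond order of 1.58 and an O1-N2 bond order of 1.43. The path has a single stage, and the saddle point is early.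

For the electrons, we look at the two partners at the saddle point, where the calculation places a net charge of 0.02 e on partner A at the transition state and a net charge of -0.02 e on partner B at the transition state.

How high is the pass? The setting, unless another is named: electronic energy, PBE0-D3(BJ)/def2-TZVP//B3LYP-D3(BJ)/def2-SVP, the gas phase, with a barrier measured from the complex of the two partners. The climb comes out as a barrier of 13.1 kcal/mol at PBE0-D3(BJ)/def2-TZVP//B3LYP-D3(BJ)/def2-SVP in the gas phase, in electronic energy, above the complex of the two partners.

What does it cost to bend each partner into shape? The electronic distortion energy of partner B at B3LYP-D3(BJ)/def2-SVP in the gas phase, 6.6 kcal/mol, is smaller than that of partner A, 15.6 kcal/mol. On the same footing, the 15.6 kcal/mol of electronic energy to distort partner A, the 6.6 kcal/mol of electronic energy to distort partner B and the electronic interaction energy of -14.9 kcal/mol between them add up to the barrier of 7.3 kcal/mol in electronic energy above the separated molecules at B3LYP-D3(BJ)/def2-SVP in the gas phase.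

Where does the step end? We close the board with a -41.9 kcal/mol reaction energy at PBE0-D3(BJ)/def2-TZVP//B3LYP-D3(BJ)/def2-SVP in the gas phase, in electronic energy, between the minima at the two ends of the path.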